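How high is the barrier here? I turn to the drawing.

`[Rh+2:6]<-1<-2<-3<-4(<-[c]5(C)[c]1(C)[c-]4(C)[c]3(C)[c]25C)(<-[n:2]1c2c([nH]c(=O)n2[C@@H](C)c2ccccc2)ncc1-c1[cH:1]cco1)[O:5]C(=[O:4])C>>[Rh+2:6]<-1<-2<-3<-4<-5([c:1]6ccoc6-c6[n:2]1c1n(c(=O)[nH]c1nc6)[C@@H](C)c1ccccc1)(<-[O:5]=C([OH:4])C)<-[c]1(C)[c]2(C)[c]5([c]3(C)[c-]14C)C`

Behind the structures and energies stands OrbMol v2, a neural network potential. Arrows in the drawing mark ligand atoms that lend electrons to the metal, and neighbouring carbons with arrows are held side-on as one unit. In the starting complex Rh6 carries pentamethylcyclopentadienyl and acetate. N2, the pyrazine nitrogen, also sits on Rh6. The acetate holds the metal through O5, and O4 is its free carbonyl oxygen. C1 is a furan carbon, next to the furan carbon that carries the pyrazine ring. At the start C1 touches Rh6, a contact that is not drawn. By the drawing, Rh6-C1 and H1-O4 form, and C1-H1 breaks. The drawing shows a metalation of an aromatic carbon by rhodium, with the proton passed to a bound carboxylate. The new bond completes a five-membered ring through Rh6, C1 and N2.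

The forecaster went first, with the kind of step, the drawing and a short note on the start, and no number. It took the metal for a cationic, electron-poor centre held by the electron-rich ring, and it saw that O4 could swing toward H1. It reasoned that furan is electron-rich and that C1 already touched the metal, which spared much of the usual cost of bringing the carbon in and rotating the ring, and it pictured a concerted, six-membered transfer with some electrophilic character. The crowded metal and the phenylethyl-bearing ring beside N2 struck it as a source of some strain in the planar chelate, though the cationic charge and the nucleophilic furan both helped, and it settled on a modest barrier. For the product it weighed a strong metal-aryl bond against a neutral acetic acid on O5, a weaker donor than acetate, and an oxygen-hydrogen bond that only partly repaid the lost carbon-hydrogen bond. It called the step near thermoneutral, slightly downhill from the new chelate and perhaps a weak contact from the acid hydroxyl. At the saddle it wanted the bond from the metal to C1 nearly formed, C1-H1 clearly stretched, and the proton roughly midway to O4.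

Now the calculation. OrbMol v2 aims to copy ωB97M-V/def2-TZVPD, and a small network trained at that level on similar steps corrected the electronic energies. The system holds one positive charge in all, and no counterion was included. Gas-phase electronic energy is meant, measured from the starting form. I read a climb of 7.5 kcal/mol to the saddle point. One starting conformer stands behind the barrier. The barrier starts from the form with one free carboxylate arm, not from the chelate. On the barrier the forecaster offered 12.0 kcal/mol, which is 4.5 kcal/mol too high. The same profile gives a barrier of 13.9 kcal/mol for the way back. The end lies 6.4 kcal/mol below the start. The guess for end minus start, -3.0 kcal/mol, proved 3.4 kcal/mol too high. The electronic energies contain no zero-point energy, and a hydrogen moves in this step.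

I take the geometry next. Rh6-C1 stands at 2.21 Å at the top of the barrier, against 2.56 Å in the starting form and 2.04 Å in the final form. For Rh6-C1 in the transition structure the forecast stood at 2.20 Å, 0.01 Å too short. C1-H1 is 1.08 Å in the starting form and 1.33 Å at the top of the barrier. For C1-H1 at the transition state the guess, 1.33 Å, equals what was computed. At the top of the barrier H1-O4 is 1.29 Å, in the final form 0.99 Å. The angle C1-H1-O4 measures 174° at the top of the barrier.

I look at the end of the step. Acetic acid now sits on Rh6 through O5, and H1 stays on O4. Rh6-O5 passes from 2.05 Å through 2.10 Å at the top of the barrier to 2.16 Å. The furan ring and the pyrazine ring now share the metal through C1 and N2. Rh6-N2 is 2.18 Å in the starting form, 2.21 Å at the top of the barrier and 2.21 Å in the final form. At the top of the barrier the angle N2-Rh6-C1 is 78°, in the final form 79°.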